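Look at the groups around the reacting atoms in `O=[C:7]1[CH2:3][C@@:8](c2ccncc2)(C(F)(F)F)[O:4]1>>O=[C:7]=[O:4].FC(F)(F)[C:8](c1ccncc1)=[CH2:3]`: C8 carries a trifluoromethyl group and a pyridine ring, attached through the ring carbon opposite the pyridine nitrogen, and the neighbouring C3 is a methylene carbon bearing two hydrogens. As drawn, from left to right, this step is a loss of carbon dioxide from a beta-lactone ([2+2] cycloreversion to an alkene). The reactant `O=[C:7]1[CH2:3][C@@:8](c2ccncc2)(C(F)(F)F)[O:4]1` is a four-membered lactone. Its ring runs from C7 to C3, from C3 to C8, from C8 to O4, and from O4 back to C7. C7 is the carbonyl carbon, with its carbonyl oxygen outside the ring, and O4 is the ring oxygen of the ester link. C8 is a stereocentre as drawn, and its four groups are O4, C3, the pyridine ring and the trifluoromethyl group. Two ring bonds break, C3-C7 and C8-O4, and these two lie opposite each other in the ring. The other two ring bonds stay: C3-C8 rises to a double bond, and O4-C7 rises to a double bond. The pyridine ring and the trifluoromethyl group keep their bonds to C8 throughout. The four-membered ring is gone on the right, and two molecules stand in its place. One is carbon dioxide, `O=[C:7]=[O:4]`, in which C7 now bears two oxygens, O4 and the old carbonyl oxygen. The other is the alkene `[CH2:3]=[C:8](c1ccncc1)C(F)(F)F`, in which C8 bears the pyridine ring and the trifluoromethyl group, and C3 is the methylene end of the new double bond. The geometries come from B3LYP-D3(BJ)/def2-SVP; the barriers, electronic energies in the gas phase, count from the reactant at its lowest located minimum. This step's barrier reads 40.1 kcal/mol at B3LYP-D3(BJ)/def2-SVP and 37.3 kcal/mol at B3LYP-D3(BJ)/def2-TZVP, a move by -2.8 kcal/mol. That move has a median of -3.1 kcal/mol in its class (166 steps computed alike) and runs from -3.9 kcal/mol to -2.3 kcal/mol in eight of ten: this step lies inside that span. The barrier at B3LYP-D3(BJ)/def2-SVP with the class's median added came within 0.8 kcal/mol of the barrier at B3LYP-D3(BJ)/def2-TZVP in eight of ten or more of these steps: allow for as much on a next step of the class. For this step the sum is 37.0 kcal/mol and the barrier at B3LYP-D3(BJ)/def2-TZVP 37.3 kcal/mol: 0.3 kcal/mol apart, within the allowance. With the geometries unchanged, a better level, ωB97M-V/def2-TZVP, gives this step a barrier of 46.5 kcal/mol.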